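Here is the step, and you read the groups at its reacting atoms straight off the drawing: `N#CC[N:4]=[N+:9]=[N-:5].CCO[C:3](C)=[CH2:8]>>CCO[C@@:3]1(C)[N:5]=[N:9][N:4](CC#N)[CH2:8]1`. The step drawn here, read from left to right, is a 1,3-dipolar cycloaddition of an azide to an alkene. What sits at the reacting atoms of the azide? N4 carries a cyanomethyl group, a methylene carbon that bears the cyano group, and N5 is the terminal nitrogen with no substituent. N9 stands between them with a formal plus charge as drawn, and N5 has the formal minus charge. And on the alkene, an ethyl enol ether? C3 carries the ethoxy group through its oxygen and also a methyl group, while C8 is a methylene end with two hydrogens. Which bonds are new on the product side? N4-C8 forms, joining the substituted azide nitrogen to the methylene end, and N5-C3 forms, joining the terminal nitrogen to the carbon with the ethoxy group. Which bonds are gone? You find none that breaks outright in the drawing: C8-C3 drops to a single bond, and N4-N9 drops to a single bond. The product is one molecule, a ring of five atoms running C3, N5, N9, N4, C8 and back to C3, and its drawing has no formal charges. The reactant drawings hold no stereocentre; C3 in the product is one, drawn as a single configuration. The class is one in which two molecules become one; the geometries, the harmonic frequencies and the energies all come from one level, B3LYP-D3(BJ)/def2-SVP in the gas phase; each reaction energy is the difference between the separate, relaxed molecules of the two sides: what the product side has, less what the reactant side has; free energies are for ideal gases at 298.15 K, each species at 1 atm. This step's reaction energy: -28.5 kcal/mol in electronic energy, -11.3 kcal/mol in free energy; the correction is +17.2 kcal/mol. By itself the entropy term is +14.5 kcal/mol: of two molecules' translation and rotation only one molecule's is left in the product; beside the entropy term stands +2.7 kcal/mol of zero-point energy and thermal enthalpy. For the 22,021 computed steps of whatever class in which two molecules become one, the largest with 28 non-hydrogen atoms, the median correction is +18.1 kcal/mol, four in five from +16.1 kcal/mol to +19.7 kcal/mol; so a step of no known class is estimated by its electronic reaction energy plus 18.1 kcal/mol, with 2.0 kcal/mol as the margin. That count is mostly of cycloadditions, though, and a whole class of any kind can lie outside its margin, often at about 15 kcal/mol. Within the class, over 636 counted steps, the correction has its median at +17.5 kcal/mol; +16.6 kcal/mol to +18.5 kcal/mol holds four of five; this step lies inside that range. For a further step of the class: add 17.5 kcal/mol to its electronic reaction energy to obtain the one in free energy; margin 1.0 kcal/mol, as far as that range reaches from the median; what the margin covers is the correction's spread, not the error of a reaction energy. For this step the coarser estimate is -10.4 kcal/mol, the computed value -11.3 kcal/mol: 0.9 kcal/mol away, inside the coarser rule's margin of 2.0 kcal/mol. By the class's median, -28.5 kcal/mol plus 17.5 kcal/mol, the estimate for this step is -11.0 kcal/mol: a gap of 0.3 kcal/mol to the computed -11.3 kcal/mol, inside the class's margin of 1.0 kcal/mol; on this step the class's rule is the closer of the two.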